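The pyridine oxide ring, its amide and both ligands on the metal appear on each side of this step, and every one of them stays whole: `COc1ccc(NC(=O)c2cc[c:8]([I:2])[n+]([O-:6])c2)cc1.[Cu:1]<-1([N:5]2C(CCC2)=[O:7])<-[NH:3](CC[NH:4]1C)C>>[Cu:1]<-1([N:5]2CCCC2=[O:7])([c:8]2ccc(C(=O)Nc3ccc(OC)cc3)c[n+]2[O-:6])(<-[NH:4](CC[NH:3]1C)C)[I:2]`. The step is an oxidative addition of an aryl halide to a neutral copper complex. As the drawing has it, Cu1-C8 and Cu1-I2 form, and C8-I2 breaks. Geometries and energies were produced by OrbMol v2, which is a neural network potential. The iodine I2 sits on C8 of the pyridine oxide ring, and C8 is bonded to the ring nitrogen that carries the oxide oxygen O6, while the ring also bears an amide with a methoxyphenyl group at its end. At the start Cu1 holds dimethylethylenediamine and a deprotonated pyrrolidinone. H3 and H4 sit on the amine nitrogens of the diamine, and O7 is the carbonyl oxygen of the lactam ring held through N5. At the start the two molecules make up a single complex, and the aryl halide is not yet bound to Cu1 at the start, and its approach is part of the climb. The complex was taken as a singlet throughout.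

The forecaster was given the structures, the type of step, the method and a remark on the start, but no number. The forecaster judged the metal electron-rich, with the amine donors and the anionic lactam nitrogen pushing density onto Cu1 and favouring attack on the carbon-iodine bond, yet it reasoned that copper resists giving up its filled shell and that the step would still cost real energy. It expected the final form to lie above the start, with aryl, iodide, lactam and both amines crowded round the metal. It judged C8 unusually electrophilic beside the positively polarised ring nitrogen, with a low-lying acceptor orbital on the carbon-iodine bond. It reasoned that O6 could accept hydrogen bonds from H3 or H4 and steer the ring towards the metal, though the same contact would stabilise the starting minimum and give back part of the gain. It allowed that O7 might hold a hydrogen bond or loosely assist the metal as the geometry changed. It expected a fairly late three-centred saddle point, with Cu1-C8 almost formed, I2 drifting away and substantial charge transfer into the ring. The forecaster settled on a moderate barrier, below that of a plain aryl iodide, and a mildly uphill step, helped by the strong copper-aryl bond and retained hydrogen bonding.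

C8-I2 goes from 2.06 Å in the starting form to 2.30 Å at the top of the barrier and to 2.86 Å in the final form, and on C8-I2 at the saddle the forecaster gave 2.40 Å, which is 0.10 Å too long. Cu1-C8 passes from 2.07 Å at the top of the barrier to 1.90 Å in the final form, and the guess for Cu1-C8 in the transition state, 1.99 Å, lay 0.08 Å too short. At the top of the barrier Cu1-I2 is 2.57 Å, in the final form 2.49 Å. At the top of the barrier the angle C8-Cu1-I2 is 58°, in the final form 80°. The lactam stays on the metal throughout, held through N5. Cu1-N5 goes from 1.98 Å at the top of the barrier to 1.92 Å in the final form. H3 meets the lactam oxygen O7 and H4 meets the oxide oxygen O6 along the path. The contact H3···O7 is 1.9 Å in the starting form, 1.8 Å at the top of the barrier and 1.7 Å in the final form, while the distance H4···O6 moves from 2.0 Å in the starting form to 2.2 Å at the top of the barrier and to 2.4 Å in the final form. OrbMol v2 was fitted to ωB97M-V/def2-TZVPD, and a small network trained at that level on similar steps corrected its electronic energies. The angle N5-Cu1-C8 is 97° at the top of the barrier and 86° in the final form. Values are gas-phase electronic energy, counted from the starting form. The step climbs over an activation barrier of 10.6 kcal/mol. Just one starting conformer and arrangement of the partners was followed. The guess for the barrier, 23.0 kcal/mol, lay 12.4 kcal/mol too high. The second minimum sits 4.2 kcal/mol above the first, and on end minus start the forecaster named 5.0 kcal/mol, which is 0.8 kcal/mol too high. The final form faces a return barrier of 6.4 kcal/mol. Just this one step of the cycle was calculated. One nitrogen of the chelating ligand is held only loosely by copper once this step has ended.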